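How can one and the same saddle point have several barriers, all of them correct?

Let us go slowly, and start with the reaction as drawn: `CC(C)(C)O[CH2:4][C:3](=[O:9])[N-:8][Cl:5]>>CC(C)(C)O[CH2:4][N:8]=[C:3]=[O:9].[Cl-:5]`. On the left, N8 carries the negative charge and holds the chlorine Cl5. N8 also sits on the carbonyl carbon C3, which bears O9. Next to C3 stands the methylene carbon C4, and C4 carries the tert-butoxy group through its ether oxygen. On the right, that same group stays on C4, while C4 is now bonded to N8, and chloride stands alone as a second product. Reading across the arrow, C4-N8 forms, C4-C3 breaks and N8-Cl5 breaks. C3-N8 rises to a double bond. As drawn, from left to right, this step is a Hofmann rearrangement of an N-haloamide anion to an isocyanate and a halide ion.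

Now to your question. A barrier is a difference between two energies, so it needs a top and a zero. Here the top stays the same saddle point throughout. What can we vary? From which point does the count start? How does the figure depend on the level of theory? And what does the medium contribute?

We need a convention before any figure means anything: unless something else is named, an energy here is an electronic energy at ωB97M-V/def2-TZVP on geometries from B3LYP-D3(BJ)/ma-def2-SVP (with p functions on hydrogen) in a conductor-like polarizable continuum model of water, and a barrier is counted from the reactant at its lowest located minimum; the geometries were optimised in that medium too. On that footing the step has a barrier in electronic energy above the reactant at its lowest located minimum at ωB97M-V/def2-TZVP//B3LYP-D3(BJ)/ma-def2-SVP (with p functions on hydrogen) in a conductor-like polarizable continuum model of water that comes to 20.0 kcal/mol.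

Take the zero next. This step starts from one anion, and the minimum at the reactant end of the path is a starting point of its own. Counted from there, the calculation has a barrier in electronic energy above the minimum at the reactant end of the path at ωB97M-V/def2-TZVP//B3LYP-D3(BJ)/ma-def2-SVP (with p functions on hydrogen) in a conductor-like polarizable continuum model of water that comes to 20.0 kcal/mol.

Then keep the geometries and vary the level. With the saddle point and the minima on both sides kept as optimised at B3LYP-D3(BJ)/ma-def2-SVP (with p functions on hydrogen), the barrier in electronic energy above the reactant at its lowest located minimum in a conductor-like polarizable continuum model of water comes to 11.3 kcal/mol at B3LYP-D3(BJ)/ma-def2-SVP (with p functions on hydrogen), 12.7 kcal/mol at B3LYP-D3(BJ)/def2-TZVP, 20.4 kcal/mol at M06-2X/def2-TZVP and 20.0 kcal/mol at ωB97M-V/def2-TZVP.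

Last comes the medium, one continuum at a time. Going from the gas phase to a conductor-like polarizable continuum model of dichloromethane at B3LYP-D3(BJ)/ma-def2-SVP (with p functions on hydrogen), both on the geometries optimised in a conductor-like polarizable continuum model of water, in electronic energy, lowers the barrier, counted from the reactant at its lowest located minimum, by 5.3 kcal/mol. Going from the gas phase to a conductor-like polarizable continuum model of acetonitrile at B3LYP-D3(BJ)/ma-def2-SVP (with p functions on hydrogen), both on the geometries optimised in a conductor-like polarizable continuum model of water, in electronic energy, lowers the barrier, counted from the reactant at its lowest located minimum, by 6.1 kcal/mol. Going from the gas phase to a conductor-like polarizable continuum model of water at B3LYP-D3(BJ)/ma-def2-SVP (with p functions on hydrogen), both on the geometries optimised in a conductor-like polarizable continuum model of water, in electronic energy, lowers the barrier, counted from the reactant at its lowest located minimum, by 6.3 kcal/mol.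

Where does the step lead, once the saddle point is passed? The step has a -40.7 kcal/mol reaction energy in electronic energy between the minima at the two ends of the path at ωB97M-V/def2-TZVP//B3LYP-D3(BJ)/ma-def2-SVP (with p functions on hydrogen) in a conductor-like polarizable continuum model of water. The path shows a -47.5 kcal/mol reaction energy in electronic energy between the minima at the two ends of the path at B3LYP-D3(BJ)/ma-def2-SVP (with p functions on hydrogen) in a conductor-like polarizable continuum model of water.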